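I start where the forecaster started. It could see the structures and the bonds that change. It could see no number of the calculation.

The reaction as drawn is `N#CC[N:6]=[N+:4]=[N-:2].COC[C:9]1=[CH:3]CCC1>>COC[C@:9]12CCC[C@H:3]1[N:2]=[N:4][N:6]2CC#N`. As drawn, from left to right, this step is a 1,3-dipolar cycloaddition of an azide to an alkene. Partner A is `N#CC[N:6]=[N+:4]=[N-:2]`, which bears N2, N4 and N6, and partner B is `COC[C:9]1=[CH:3]CCC1`, which bears C3 and C9.

I read the drawing first. N6 carries the cyanomethyl group, N4 is the middle nitrogen, and N2 is the end of the chain. C9 sits in a five-membered ring and carries the methoxymethyl group. C3 is its neighbour across the ring double bond and bears one hydrogen. Two bonds form: N6-C9 and N2-C3. C9-C3 drops to a single bond, and N6-N4 drops to a single bond. The product holds a new ring of five atoms: N2, N4, N6, C9 and C3. That ring is fused to the old carbon ring along C9-C3.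

Now I follow the forecaster. The forecaster reasoned that the alkyl groups would make partner B electron-rich. It reasoned that the cyano group would make the azide more electrophilic. It expected N2 to be the electrophilic end. It expected the largest occupied-orbital coefficient of the alkene on C3. The forecaster concluded that N2-C3 should be clearly shorter at the transition state. It expected N6-C9 to be longer, since that bond must squeeze past the methoxymethyl group and the ring. Both distances should stay well above the final bond lengths. The forecaster concluded that the transition state would be central. The forecaster thought that bending the azide and both alkene carbons would cost a good deal. It expected the substitution at C9 to add to that cost. It expected the cyano group and the ring to help somewhat. It guessed one figure for the barrier above the complex.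

Now I go to the calculation. Along the path the bonds change in one stage. I take the forming bonds one at a time. The optimised structure has N6-C9 at 2.24 Å at the transition state. The forecast of 2.38 Å for N6-C9 came out 0.14 Å too long, which counts as a hit. The same structure has N2-C3 at 2.15 Å. The forecast of 2.10 Å for N2-C3 came out 0.05 Å too short, which counts as a hit. For scale, I set beside these N6-C9 at 1.47 Å at the product end of the path and N2-C3 at 1.48 Å.

Next question: how far have the bonds come? By bond order is meant the Wiberg bond order in the IAO basis, by charge the IAO charge, at B3LYP-D3(BJ)/def2-SVP. At the saddle point I find an N6-C9 bond order of 0.26 at the transition state and an N2-C3 bond order of 0.35. The old bonds of the two partners show an N6-N4 bond order of 1.40, a C9-C3 bond order of 1.50 and an N4-N2 bond order of 2.10. N6-C9 has made 27% of its change in bond order, and N2-C3 has made 35% of its change in bond order. On average the two forming bonds stand at 31% of their change in bond order. The blind forecast that the transition state would be central does not hold: the transition state is early.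

Energies come next: unless the sentence names something else, read every energy as electronic energy at ωB97M-V/def2-TZVP on geometries from B3LYP-D3(BJ)/def2-SVP in the gas phase and every barrier as measured from the complex of the two partners. Which orbital pair stands closest? The gap from the HOMO of partner B to the LUMO of partner A at B3LYP-D3(BJ)/def2-SVP, 4.9 eV, is smaller than the gap from the HOMO of partner A to the LUMO of partner B at B3LYP-D3(BJ)/def2-SVP, 8.3 eV. Charge between the partners is the next thing I check. Partner A has taken up 0.12 e of charge at the transition state, and partner B has given up 0.12 e of charge at the transition state.

Now I price the deformation. The first partner needs 20.8 kcal/mol of electronic energy to distort partner A into its transition-state shape at B3LYP-D3(BJ)/def2-SVP in the gas phase. The second needs 6.9 kcal/mol of electronic energy to distort partner B into its transition-state shape at B3LYP-D3(BJ)/def2-SVP in the gas phase. Against these stands an electronic interaction energy of -23.1 kcal/mol between the two distorted partners at the transition state at B3LYP-D3(BJ)/def2-SVP in the gas phase.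

Where does the path end? The calculation puts it at a -31.4 kcal/mol reaction energy between the minima at the two ends of the path, in electronic energy at ωB97M-V/def2-TZVP//B3LYP-D3(BJ)/def2-SVP in the gas phase.

Only the climb is left. One figure is a barrier that comes to 4.5 kcal/mol above the separated molecules, in electronic energy at B3LYP-D3(BJ)/def2-SVP in the gas phase. The figure I came for is a barrier that comes to 20.9 kcal/mol above the complex of the two partners, in electronic energy at ωB97M-V/def2-TZVP//B3LYP-D3(BJ)/def2-SVP in the gas phase. The blind forecast of 23.0 kcal/mol for the barrier in electronic energy above the complex of the two partners at ωB97M-V/def2-TZVP//B3LYP-D3(BJ)/def2-SVP in the gas phase came out 2.1 kcal/mol too high.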